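Which groups sit on the reacting atoms here? You can read them off the drawing: `Cc1ccc([C:7](=[O:8])[CH:10]=[C:4]=[O:6])cc1.C[CH:3]=[O:2]>>Cc1ccc([C:7]2=[CH:10][C:4](=[O:6])[O:2][C@H:3](C)[O:8]2)cc1`. As drawn, from left to right, this step is a [4+2] cycloaddition of an alpha-oxoketene with a carbonyl compound to a 1,3-dioxin-4-one. Start on the left with `Cc1ccc([C:7](=[O:8])[CH:10]=[C:4]=[O:6])cc1`. A para-tolyl group stands on the ketone carbon C7, and the oxygen of that ketone is O8. What lies next to this carbonyl group? You find C10, a carbon bearing one hydrogen, joined by a double bond to the ketene carbon C4, whose oxygen is O6. Now take the partner, `C[CH:3]=[O:2]`, which is acetaldehyde. Its carbonyl carbon C3 bears a methyl group and a hydrogen, and its oxygen is O2. On the right stands `Cc1ccc([C:7]2=[CH:10][C:4](=[O:6])[O:2][C@H:3](C)[O:8]2)cc1`, one molecule with a six-membered ring that holds two oxygens. Which bonds are new on this side? You count two: O8-C3 forms, and C4-O2 forms. Which bonds are gone? Look at the double bonds of the left side: C3-O2 drops to a single bond, O8-C7 drops to a single bond, and C10-C4 drops to a single bond. Where does a new double bond appear? C7-C10 rises to a double bond. What has become of C4? In the product it is the carbon of an ester group, with O2 as the ring oxygen of that ester. And C3? It now stands between O8 and O2, and you see it drawn as a stereocentre with one defined configuration.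

The class is one in which two molecules become one; both reaction energies are differences between the separate, relaxed molecules of the two sides, product side less reactant side; the level is B3LYP-D3(BJ)/def2-SVP in the gas phase, for geometries and harmonic frequencies too. In electronic energy the reaction energy is -34.6 kcal/mol, with zero-point energy -28.9 kcal/mol: this step's correction comes to +5.7 kcal/mol. The correction is a change in zero-point energy, the energy that every vibration keeps even at absolute zero: one molecule made from two has more vibrations than the two had together. Whatever the class, over 22,029 computed steps in which two molecules become one, the largest with 28 non-hydrogen atoms, +4.5 kcal/mol is the median correction, and from +3.4 kcal/mol to +5.6 kcal/mol lie four in five; so a step of no known class is estimated by its electronic reaction energy plus 4.5 kcal/mol, with 1.1 kcal/mol as the margin. That margin comes from the classes counted, most of them cycloadditions, and holds less often outside them. In this class by itself 473 steps are counted: a median correction of +5.1 kcal/mol, with four in five from +4.4 kcal/mol to +6.4 kcal/mol; the step told here stands inside that range. The reaction energy with zero-point energy of a further step of this class is estimated by its electronic reaction energy plus 5.1 kcal/mol, the margin being 1.3 kcal/mol (how far that range reaches from its median); both margins are on the correction between the two kinds of energy, neither on the level's own error. On this step, by the count of molecules alone, -34.6 kcal/mol plus 4.5 kcal/mol gives -30.1 kcal/mol, 1.2 kcal/mol from the computed -28.9 kcal/mol: outside the count's margin of 1.1 kcal/mol. With the class known, -34.6 kcal/mol plus 5.1 kcal/mol comes to -29.5 kcal/mol, which leaves 0.6 kcal/mol to the computed -28.9 kcal/mol, inside the class's margin of 1.3 kcal/mol; of the two the class's rule lands nearer.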